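A: When people quote the barrier of this step, which number do they mean?

B: Start with the bonds in `CC(=O)[C:2]([CH:6]=[CH2:9])=[CH2:5].CC(=O)OC[CH:8]=[O:7]>>CC(=O)OC[C@@H:8]1[CH2:9][CH:6]=[C:2](C(C)=O)[CH2:5][O:7]1`: C9-C8 and C5-O7 form, and these two new bonds join the partners. C8-O7 drops to a single bond, as do C9-C6 and C2-C5, while C6-C2 rises to a double bond. C9 and C5 are the two ends of the diene `[CH2:9]=[CH:6][C:2](=[CH2:5])C(C)=O`, and C8 and O7 are the two atoms of the aldehyde group in `CC(=O)OC[CH:8]=[O:7]`. The new ring holds O7, C8, C9, C6, C2 and C5, six atoms as drawn. The acetoxymethyl group stands on C8 and the acetyl group on C2. As drawn, from left to right, this step is a hetero-Diels-Alder reaction of a diene with a heterodienophile. The saddle point of this path has the endo shape, with acetoxymethyl as the reference group, and its reacting atoms form a ring of six atoms.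

Now your question breaks into three smaller ones. How high is that saddle point? Where does the count begin? How far does the number move from one level of theory to another?

Let us fix the convention: what follows is electronic energy at ωB97M-V/def2-TZVP on geometries from B3LYP-D3(BJ)/def2-SVP in the gas phase, with each barrier counted from the separated molecules, wherever nothing else is named. On that footing the step has a barrier of 19.7 kcal/mol at ωB97M-V/def2-TZVP//B3LYP-D3(BJ)/def2-SVP in the gas phase, in electronic energy, above the separated molecules.

Beside the separated molecules there is a second starting point: the complex of the two partners, the minimum at the reactant end of the path. The same saddle point also carries a barrier of 26.5 kcal/mol at ωB97M-V/def2-TZVP//B3LYP-D3(BJ)/def2-SVP in the gas phase, in electronic energy, above the complex of the two partners.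

How far apart do those two zeros lie on the level that produced the geometries? Counted from the complex of the two partners the barrier in electronic energy at B3LYP-D3(BJ)/def2-SVP in the gas phase is 9.1 kcal/mol higher than counted from the separated molecules. One caution: in a basis of this size each partner borrows the other's basis functions once the two are close, which lowers the complex and the transition state by a few kcal/mol against the separated molecules (basis-set superposition).

That brings us to the third question. Hold the structures still and ask what each level makes of them. In the calculation, one set of structures, the saddle point and the minima on both sides as optimised at B3LYP-D3(BJ)/def2-SVP, gives a barrier in electronic energy above the separated molecules in the gas phase of 12.2 kcal/mol at B3LYP-D3(BJ)/def2-SVP, 22.7 kcal/mol at B3LYP/6-31G(d), 17.5 kcal/mol at B3LYP-D3(BJ)/def2-TZVP, 21.1 kcal/mol at ωB97X-D/def2-TZVP and 19.7 kcal/mol at ωB97M-V/def2-TZVP.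

Now read the same row as shifts, one level at a time, each against the level of the geometries. With B3LYP-D3(BJ)/def2-SVP as the reference, B3LYP/6-31G(d)//B3LYP-D3(BJ)/def2-SVP gives a barrier, counted from the separated molecules, that is 10.5 kcal/mol higher, in electronic energy in the gas phase. The next entry in the row goes the same way: with B3LYP-D3(BJ)/def2-SVP as the reference, B3LYP-D3(BJ)/def2-TZVP//B3LYP-D3(BJ)/def2-SVP gives a barrier, counted from the separated molecules, that is 5.3 kcal/mol higher, in electronic energy in the gas phase. Then comes the third shift: with B3LYP-D3(BJ)/def2-SVP as the reference, ωB97X-D/def2-TZVP//B3LYP-D3(BJ)/def2-SVP gives a barrier, counted from the separated molecules, that is 8.9 kcal/mol higher, in electronic energy in the gas phase.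

Where does the step lead? The path ends at the ring `CC(=O)OC[C@@H]1CC=C(C(C)=O)CO1`, with both new bonds in place. The step has a reaction energy of -26.6 kcal/mol at ωB97M-V/def2-TZVP//B3LYP-D3(BJ)/def2-SVP in the gas phase, in electronic energy, between the minima at the two ends of the path. It also has a reaction energy of -25.6 kcal/mol at B3LYP-D3(BJ)/def2-SVP in the gas phase, in electronic energy, between the minima at the two ends of the path.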